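Notes to self: reactant end of the path, no bond has started to change yet. The step as drawn: `C[C:4](/[CH:8]=[C:3](/c1cccc(C(F)(F)F)c1)[CH:5]=[CH2:1])=[C:7]=O>>C[C:4]1=[CH:8][C:3](c2cccc(C(F)(F)F)c2)=[CH:5][CH2:1][C:7]1=O`. The step drawn here, read from left to right, is a six-electron ring closure of a dienylketene to a cyclohexa-2,4-dienone.

Walk along the reactant's chain from the oxygen end. The oxygen is double-bonded to C7, and C7 is double-bonded to C4: that is the ketene unit, and C7 carries nothing besides those two double bonds. C4 bears a methyl group and has a single bond to C8. C8 carries one hydrogen and is double-bonded to C3. C3 bears the substituted phenyl ring and has a single bond to C5. C5 carries one hydrogen and is double-bonded to C1, and C1 is the methylene end of the chain. That gives six labelled carbons in an open line, with C7 at one end and C1 at the other, and double and single bonds alternate along it from C7-C4 through to C5-C1.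

Now the product. It has a six-membered carbon ring: C7, C4, C8, C3, C5, C1 and back to C7. C7 is a ring ketone carbon, with its oxygen double-bonded and C4 and C1 as ring neighbours. C1 is a ring methylene with its two hydrogens. The ring's two double bonds are C4-C8 and C3-C5.

Bond by bond, then. C7-C1 forms, and this new bond closes the ring. No bond breaks. The other five bonds change order. C4-C8 rises to a double bond, and so does C3-C5. C7-C4 drops to a single bond, as do C8-C3 and C5-C1. All six bonds of the product's ring are on this list. No hydrogen moves: C8, C5 and C1 carry the same hydrogens in both structures.

What sits where on the line: the methyl group is on C4, right next to C7. C1, the partner of C7 in the new bond, carries only hydrogens, and so does its neighbour C5. The phenyl ring is on C3, two bonds from C1 and three from C7. Its trifluoromethyl group stands meta to the ring carbon joined to C3.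

How far a bond has come means the share that it has made of its change in Wiberg bond order between the path's two ends; energies are electronic, at B3LYP-D3(BJ)/def2-SVP, in the gas phase, counted from the minimum at the reactant end of the path. 6.4 kcal/mol up to the saddle point, -32.8 kcal/mol from end to end of the path. At the saddle point C7-C1 measures 2.23 Å (bond order 0.26). The 94 steps of its class, computed alike, have a median of 28% for how far the forming bond has come at the saddle point, and eight of ten lie between 25% and 29%; here it is 25%: this step lies at the lower edge of that span, within a point of its end. Of these steps the half with a reaction energy of -28.2 kcal/mol or under has its saddle points at a median of 27%, the other half at 28%: within a point of each other: in this class the two halves do not part; this step is of the more downhill half. Three classes computed alike, in the order of their median reaction energies, each with that median and with the median of how far the bonds have come at its saddle points: 258 steps of the kind a 1,3-dipolar cycloaddition of an azomethine ylide to an alkene: -43.0 kcal/mol, 27%; this step's own class, 94 steps: -28.2 kcal/mol, 28%; 34 steps of the kind a [2+2] cycloreversion of a beta-lactam to an alkene and an isocyanate: +13.8 kcal/mol, 66%. On a next step of this step's class allow for 3 points to either side of the class's median: eight of ten or more of its steps lie within that.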